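Start with the drawing: `C(/[CH:1]=[CH:7]/c1cc(OC)c(C)c(o1)=O)(=O)C.[cH:5]1o[cH:6][cH:9][cH:4]1>>c1(C)c(=O)oc(cc1OC)[C@@H:7]1[C@H:5]2[CH:4]=[CH:9][C@@H:6]([C@H:1]1C(=O)C)O2`. As drawn, the step is a Diels-Alder reaction. Two molecules stand on the left. In the substrate, C7 and C1 are the two carbons of the alkene. C7 carries the six-membered ring with the methoxy and methyl groups, and C1 carries the acetyl group. In the furan, C5 and C6 are the two carbons bonded to the ring oxygen, and C4 and C9 join them. Reading across the arrow, C7-C5 forms and C1-C6 forms. C7-C1 becomes a single bond, C5-C4 and C9-C6 drop to single bonds, and C4-C9 becomes double. In the product the furan oxygen bridges C5 and C6, with the acetyl group on C1 and the methoxy ring on C7.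

Two questions come off this drawing. How high is the barrier, and how long are the two new bonds at the transition state?

The forecaster was given the structures, the bonds that change, the method and the questions, and no number. The forecaster reasoned that the acetyl ketone on C1 would be the stronger acceptor. The forecaster judged that the methoxy group would make the ring on C7 fairly electron-rich. The forecaster concluded that C7 should be the more electrophilic end of the alkene. C5 of the furan should then attack C7 first, and C7-C5 should be the shorter of the two partial bonds. Competing stabilisation from the ring on C7 should limit the gap, but the forecaster expected a clear gap all the same. On the barrier, the forecaster argued that furan would be a poor diene, since it would have to give up the stabilisation of its ring. Activation by one strong acceptor alone in the gas phase should give only limited help. The forecaster expected a further cost, since the attraction between the two partners would be partly lost at the saddle point.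

Geometries and energies rest on a neural network potential named OrbMol v2. The potential was built to copy ωB97M-V/def2-TZVPD. A small network taught on related steps at the potential's target DFT level corrected both geometries and energies. Numbers mean gas-phase electronic energy, measured from the two partners' complex.

The calculation comes to a 26.7 kcal/mol barrier. The blind guess of 24.0 kcal/mol for the barrier turned out 2.7 kcal/mol too low. Across the whole step there is a reaction energy that comes to -1.8 kcal/mol from one end of the path to the other. The start is one located arrangement of the partners, in one conformer, which need not be the lowest.

Now the bonds at the transition state. Wiberg bond orders and charges are those of GFN2-xTB. The alkene of the substrate has a C7-C1 bond order of 1.37 at the saddle. The furan carbons have a C5-C4 bond order of 1.29, a C4-C9 bond order of 1.57 and a C9-C6 bond order of 1.29. The two new bonds stand at a C7-C5 bond order of 0.37 and a C1-C6 bond order of 0.36.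

Last come the distances. In the product the new bonds measure a C7-C5 distance of 1.57 Å at the path's end and a C1-C6 distance of 1.57 Å at the end of the path. The saddle point has C7-C5 at 2.10 Å. The guess of 2.05 Å for C7-C5 proved 0.05 Å too short. The other new bond comes in with C1-C6 at 2.11 Å at the transition state. The forecast of 2.35 Å for C1-C6 was 0.24 Å too long.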